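Which bonds are made and broken in the step `c1coc(/[CH:1]=[CH:8]/[CH:4]=[CH:5]\[CH:6]=[CH2:7])c1>>c1coc([C@H:1]2[CH2:7][CH:6]=[CH:5][CH:4]=[CH:8]2)c1`, and how high is its barrier?

The step drawn here, read from left to right, is a 6 pi electrocyclic ring closure.

The one bond to be made is C7-C1, between the two ends of an open chain of six carbon atoms; the other five bonds that change stay bonds between the same atoms, each altering its order, and none of them breaks. The reactant is a triene with a furan ring on one end of that chain, which runs C1, C8, C4, C5, C6, C7. Its double bonds as drawn are C1-C8, C4-C5 and C6-C7, and C8-C4 and C5-C6 are the single bonds between them. C8-C1 drops to a single bond, C5-C4 drops to a single bond and C7-C6 drops to a single bond. C6-C5 rises to a double bond and C4-C8 rises to a double bond.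

C1 bears one hydrogen and the furan ring, joined through the ring carbon next to the oxygen. C7 is the unsubstituted methylene end, with two hydrogens. C8, C4, C5 and C6 each bear one hydrogen. As drawn, C1-C8 is trans, with the furan ring and C4 on opposite sides of it, and C4-C5 is cis, with C8 and C6 on one side. The furan ring takes part in none of these changes.

The product is a cyclohexadiene: a six-membered carbon ring closed by the new bond C7-C1, with the furan ring as its one substituent. C1 is now a saturated stereocentre bearing the furan ring, one hydrogen, C7 and C8, and C7 is a ring methylene.

Both barriers are electronic energies in the gas phase, counted from the reactant at its lowest located minimum, on geometries from B3LYP-D3(BJ)/def2-SVP. 29.8 kcal/mol at B3LYP-D3(BJ)/def2-SVP, 30.8 kcal/mol at ωB97M-V/def2-TZVP: this step's barrier moves by +1.0 kcal/mol between the two. In its class, 171 steps computed alike, the same change comes to +1.8 kcal/mol in the median and to between +1.0 kcal/mol and +3.1 kcal/mol in eight of ten: this step lies at the lower edge of that span. For a next step of this class computed alike: add the class's median to the barrier at B3LYP-D3(BJ)/def2-SVP and allow for 1.3 kcal/mol: so near the sum came to the barrier at ωB97M-V/def2-TZVP in eight of ten or more of these steps. For this step the sum is 31.6 kcal/mol and the barrier at ωB97M-V/def2-TZVP 30.8 kcal/mol: 0.8 kcal/mol apart, within the allowance.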